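`C[Si](C)(C)[CH:7]=[N+:1]=[N-:3].COC[CH:8]=[CH2:9]`

Take nothing about a barrier on trust until it is clear what is being counted. The ring in which the bonds change has five atoms: C7, N1 and N3 of `C[Si](C)(C)[CH:7]=[N+:1]=[N-:3]`, and C8 and C9 of `[CH2:9]=[CH:8]COC`. C7 carries the trimethylsilyl group, and C8 carries the methoxymethyl group. C7-C9 forms and N3-C8 forms, so a five-membered ring closes in `COC[C@H:8]1[CH2:9][C@@H:7]([Si](C)(C)C)[N:1]=[N:3]1`. C9-C8 drops to a single bond, and C7-N1 drops to a single bond as well.

How high is the climb to this saddle point? And what has to be fixed before one number can answer that? A convention comes before any energy: unless something else is named, an energy here is an electronic energy at ωB97M-V/def2-TZVP on geometries from B3LYP-D3(BJ)/def2-SVP in the gas phase, and a barrier is counted from the separated molecules. Under that convention the optimised structures yield a barrier in electronic energy above the separated molecules at ωB97M-V/def2-TZVP//B3LYP-D3(BJ)/def2-SVP in the gas phase that comes to 17.6 kcal/mol.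

What happens once the vibrations are counted in? As for the zero-point term, going from electronic energy to electronic energy with zero-point energy at B3LYP-D3(BJ)/def2-SVP in the gas phase raises the barrier, counted from the separated molecules, by 2.0 kcal/mol. The next kind of energy needs a word. The enthalpy of activation is the difference in heat content, thermal terms included, between the saddle point and the starting molecules. For this step the calculation finds a barrier in enthalpy above the separated molecules at ωB97M-V/def2-TZVP//B3LYP-D3(BJ)/def2-SVP in the gas phase that comes to 18.7 kcal/mol.

Which number stands for the free energy? With every mode taken as harmonic, the result is a barrier in free energy (harmonic, 1 atm) above the separated molecules at ωB97M-V/def2-TZVP//B3LYP-D3(BJ)/def2-SVP in the gas phase that comes to 33.4 kcal/mol. Does the handling of the soft vibrations matter? With them treated separately, the same saddle point has a barrier in free energy (low modes after Grimme, 1 atm) above the separated molecules at ωB97M-V/def2-TZVP//B3LYP-D3(BJ)/def2-SVP in the gas phase that comes to 33.7 kcal/mol. And the standard state? Changing it leads to a barrier in free energy (low modes after Grimme, 1 M) above the separated molecules at ωB97M-V/def2-TZVP//B3LYP-D3(BJ)/def2-SVP in the gas phase that comes to 31.8 kcal/mol.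

What do other levels make of the same geometries? Side by side, the barrier in electronic energy above the separated molecules in the gas phase, always with the saddle point and the minima on both sides as optimised at B3LYP-D3(BJ)/def2-SVP, comes to 11.8 kcal/mol at B3LYP-D3(BJ)/def2-SVP, 15.2 kcal/mol at ωB97X-D/def2-SVP, 19.3 kcal/mol at ωB97X-D/def2-TZVP and 17.6 kcal/mol at ωB97M-V/def2-TZVP. Measured against the level of the geometry itself, set against B3LYP-D3(BJ)/def2-SVP, ωB97X-D/def2-SVP//B3LYP-D3(BJ)/def2-SVP raises the barrier, counted from the separated molecules, by 3.4 kcal/mol, both in electronic energy in the gas phase. With the other basis, set against B3LYP-D3(BJ)/def2-SVP, ωB97X-D/def2-TZVP//B3LYP-D3(BJ)/def2-SVP raises the barrier, counted from the separated molecules, by 7.4 kcal/mol, both in electronic energy in the gas phase.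

What does a surrounding medium do to the climb? For the first medium, going from the gas phase to a conductor-like polarizable continuum model of toluene at B3LYP-D3(BJ)/def2-SVP, in electronic energy, moves the barrier, counted from the separated molecules, by 0.8 kcal/mol, which counts as about the same. For the second, going from the gas phase to a conductor-like polarizable continuum model of acetonitrile at B3LYP-D3(BJ)/def2-SVP, in electronic energy, raises the barrier, counted from the separated molecules, by 1.4 kcal/mol.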